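The forecaster reasoned that a four-membered ring which gives up two opposite bonds in a single step has no easy electronic means of doing so. The forecaster expected the barrier to be high for that reason. It reasoned that the methyl group would take something off that height.

What has to be known before any number is asked for? The structures as drawn. The reactant `C[CH:9]1[O:7][CH2:4][CH2:6]1` is a ring of four atoms, O7, C4, C6 and C9, and C9 carries the methyl group. The products are `C[CH:9]=[O:7]` and `[CH2:4]=[CH2:6]`. Between these pictures C9-C6 breaks and C4-O7 breaks. C9-O7 rises to a double bond, and C4-C6 rises to a double bond. The reacting atoms at the saddle point form a ring of four.

Which of the two breaking bonds would be the more stretched there? The forecaster reasoned that loosening C9-C6 would put radical character on C9. It thought that the methyl group and the oxygen lone pair next to C9 would steady that character. The forecaster judged that loosening C4-O7 would leave an oxygen-centred radical and a deficient C4, which it thought the poorer choice. The forecaster therefore expected C9-C6 to be markedly the longer of the two at the transition state, and it expected C4-O7 to be only moderately stretched. On the position of the transition state, the forecaster guessed that it would be central.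

How long are the two bonds at the saddle point? The calculation gives lengths of 1.98 Å for C9-C6 and 2.02 Å for C4-O7 at the transition state.

How much bonding is left in them? A convention is needed for that: by bond order is meant the Wiberg bond order in the IAO basis, by charge the IAO charge, at B3LYP-D3(BJ)/def2-SVP on the data set's geometries. The calculation gives C9-C6 with a bond order of 0.46 at the transition state and C4-O7 with a bond order of 0.38. On how far each has come: C9-C6 has made 54% of its change in bond order, and C4-O7 has made 60% of its change in bond order. The two bonds that take on double-bond character appear as C4-C6 with a bond order of 1.29 and C9-O7 with a bond order of 1.28. Where does the charge sit in the ring? The calculation puts -0.56 e on O7 and 0.28 e on C9.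

How high is the saddle point? Before an energy is quoted its convention has to be fixed: the level is B3LYP-D3/TZVP in the gas phase and the energies are given in electronic energy, unless something else is named; a barrier is counted from the reactant as the data set optimised it on its own. The energies are the RGD1 data set's own, at B3LYP-D3/TZVP; the set assigned the saddle point to this reaction with a trained classifier and reports no path followed from it at a DFT level; bond orders and charges are ours, at B3LYP-D3(BJ)/def2-SVP on the data set's geometries. The calculation gives a barrier of 59.6 kcal/mol in electronic energy at B3LYP-D3/TZVP in the gas phase (above the reactant as the data set optimised it on its own). What does the fragmentation itself cost? The calculation gives a reaction energy of 1.6 kcal/mol in electronic energy at B3LYP-D3/TZVP in the gas phase (between the molecules of the two sides, each as the data set optimised it on its own). For the way back it gives a 58.0 kcal/mol reverse barrier in electronic energy at B3LYP-D3/TZVP in the gas phase (above the separate products, each as the data set optimised it on its own).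

Now the guesses, one at a time. On the carbon-carbon bond: the blind forecast of 2.25 Å for C9-C6 at the transition state came out 0.27 Å too long. On the carbon-oxygen bond: the forecast of 1.98 Å for C4-O7 came out 0.04 Å too short, which counts as a hit. On the position of the saddle point: the blind forecast that the transition state would be central holds: the transition state is central. On the height: the blind forecast of 61.0 kcal/mol for the barrier in electronic energy at B3LYP-D3/TZVP in the gas phase (above the reactant as the data set optimised it on its own) came out 1.4 kcal/mol too high, which counts as a hit.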